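On seeing `[H]/[N:7]=[C:6](\ON)[CH2:8]N` beside `NO[CH:6]1[NH:7][CH:8]1N`, the forecaster thought of a hydrogen shift between two neighbouring carbons joined to a ring closure. In the reactant H8 sits on C8, and N7 is doubly bonded to C6. In the product the former H8 sits on C6, and N7, C6 and C8 make a three-membered ring. Between the two drawings C8-H8 breaks, C6-H8 forms, C8-N7 forms, and C6-N7 drops to a single bond.

How high should the barrier be? The forecaster reasoned that a hydrogen bridging two adjacent closed-shell carbons would be intrinsically costly. It thought that C8 would take on electron-deficient character in such an arrangement. The amino group on C8 was expected to ease this somewhat through its lone pair. The aminooxy group on C6 was expected to stabilise the reactant, and the forecaster judged that this would add to the cost.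

Where should the hydrogen be? The forecaster expected H8 to be largely handed over at the transition state, close to C6.

How near should N7 and C8 have come? The forecaster pictured C6 pyramidalising, so that the angle at C6 between N7 and C8 would close. It therefore expected a separation partly contracted from that of the reactant, though not that of a bond.

What look should the transition state have? The forecaster reasoned that the product would lie above the reactant and that the hydrogen would be mostly delivered, so it expected a late transition state.

The RGD1 data set reports no path followed from this saddle point at a DFT level; it assigned the saddle point to this reaction with a trained classifier. The saddle point and the energies are the set's: electronic energies at B3LYP-D3/TZVP in the gas phase, each side as the set optimised it. Ours, at B3LYP-D3(BJ)/def2-SVP on the set's geometries, are the bond orders (Wiberg, IAO basis) and the IAO charges.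

Where is the hydrogen at the saddle point? The optimised structure has C6-H8 measuring 1.18 Å at the transition state. On this new bond to hydrogen, the forecast of 1.20 Å for C6-H8 came out 0.02 Å too long, which counts as a hit. The old bond appears as C8-H8 measuring 1.68 Å, and the bond orders of the two are given as a C6-H8 bond order of 0.66 and a C8-H8 bond order of 0.21.

What of the ring bond? The reacting atoms form a ring of four atoms at the transition state, and in it the calculation finds C8-N7 measuring 2.51 Å. The forecast of 2.00 Å for C8-N7 came out 0.51 Å too short. In bond order, the bond order of C8-N7 at the transition state, 0.28, is smaller than that of C6-H8, 0.66. The neighbouring bond shows a C6-N7 bond order of 1.43 at the transition state.

How far has each bond come? For the two bonds to hydrogen, C6-H8 has made 72% of its change in bond order, and C8-H8 has made 78% of its change in bond order. For the ring bond, C8-N7 has made 29% of its change in bond order. Over all of them, the three forming and breaking bonds have made 60% of their change in bond order on average. As to the look of the saddle point, the blind forecast that the transition state would be late does not hold: the transition state is central.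

How do the two sides stand in energy? The computed energies give a 30.2 kcal/mol reaction energy. For the way back there is a 45.1 kcal/mol reverse barrier above the product.

How high is the climb? The saddle point stands at a barrier of 75.4 kcal/mol above the reactant. Here the blind forecast of 85.0 kcal/mol for the barrier came out 9.6 kcal/mol too high.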